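In the reaction as drawn, `C/[CH:4]=[CH:6]/[CH:5]=[CH:1]/CO.FC(F)(F)[CH:2]=[O:8]>>C[C@@H:4]1[CH:6]=[CH:5][C@H:1](CO)[O:8][C@H:2]1C(F)(F)F`, a methyl group sits on C4 and a hydroxymethyl group on C1, the two ends of a chain of four carbons in which C4-C6 and C5-C1 are drawn as trans double bonds. As drawn, from left to right, this step is a hetero-Diels-Alder reaction of a diene with a heterodienophile. The inner carbons C6 and C5 each bear one hydrogen, as do C4 and C1. In the partner, trifluoroacetaldehyde, a trifluoromethyl group and one hydrogen sit on the carbonyl carbon C2, and O8 is the carbonyl oxygen.

Two bonds form: C4-C2 joins the methyl-bearing end of the diene to the carbonyl carbon, and C1-O8 joins the hydroxymethyl-bearing end to the carbonyl oxygen. C4-C6, C5-C1 and C2-O8 each drop to a single bond, and C6-C5 rises to a double bond. The product is a six-membered ring with one oxygen, O8, which now links C1, bearing the hydroxymethyl group, to C2, bearing the trifluoromethyl group; C1, C2 and C4 are drawn as stereocentres. At the saddle point the reacting atoms form a ring of six atoms, and the shape is exo, with the trifluoromethyl group as the reference group.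

Measured from the separated molecules, the two barriers share one level, B3LYP-D3(BJ)/def2-SVP, which also gave geometries and harmonic frequencies; each gas counts as ideal, 1 atm, 298.15 K; in this class two molecules meet at the saddle point. Zero-point energy, thermal enthalpy and entropy all change on the way up; the first two changes, and minus the temperature times the third, make the electronic barrier a free energy of activation. This step's barrier is 7.3 kcal/mol in electronic energy and 23.9 kcal/mol in free energy: a correction of +16.6 kcal/mol. Taken alone the entropy term amounts to +15.4 kcal/mol; joining two freely moving molecules into one unit at the saddle point trades translation and rotation for vibration. Four in five of 630 counted steps of the class show a correction from +14.2 kcal/mol to +15.9 kcal/mol, median +15.1 kcal/mol; this step's correction lies over that range. With only the electronic barrier of a further step in hand: add 15.1 kcal/mol, keep 0.9 kcal/mol as margin; at least four of five counted steps lay inside. The rule's answer for this step is 22.4 kcal/mol, the calculated barrier 23.9 kcal/mol; they part by 1.5 kcal/mol: outside the margin. On the same geometries the more reliable ωB97M-V/def2-TZVP gives this step an electronic barrier of 15.2 kcal/mol.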